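`COC[CH2:4][NH:3][CH:1]=O`

What does a methoxymethyl group on C4 do to the step that splits a formamide into an imine and formaldehyde?

That is a good question, and we can begin with the drawings alone. In `COC[CH2:4][NH:3][CH:1]=O`, C4 carries H4, N3 and the methoxymethyl group, while N3 also carries C1, the carbon of the formyl group. In `O=[CH:1][NH:3][CH3:4]`, the same reacting atoms are joined in the same way, and C4 has a hydrogen in the place of the methoxymethyl group. Now read off what must happen. C1-H4 forms, C4-H4 breaks, N3-C1 breaks and C4-N3 rises to a double bond. The reacting atoms form a ring of four atoms at the transition state. The group that varies therefore sits directly on a reacting atom.

What might one expect from the structures alone? The forecaster pictured H4 moving to C1 with hydride-like character. It reasoned that a cationic carbon would develop at C4. The forecaster expected a carbon substituent on C4 to donate into the emptying orbital there and to give a more substituted imine. The ether oxygen should withdraw inductively and blunt that donation. The forecaster concluded that the methoxymethyl member would have the lower barrier, and that the oxygen would trim the gap.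

Energies are given in electronic energy at ωB97M-V/def2-TZVP//B3LYP-D3(BJ)/def2-SVP in the gas phase, unless something else is named, and a barrier is counted from the minimum at the reactant end of the path. As to the order of the two members, the blind forecast that the methoxymethyl member would have the lower barrier holds: the barrier in electronic energy above the minimum at the reactant end of the path at ωB97M-V/def2-TZVP//B3LYP-D3(BJ)/def2-SVP in the gas phase for the methoxymethyl member, 89.9 kcal/mol, is lower than that for the hydrogen member, 92.9 kcal/mol. The blind forecast of 2.0 kcal/mol for the gap by which the methoxymethyl member would lie below the other, both barriers taken in electronic energy above the minimum at the reactant end of the path at ωB97M-V/def2-TZVP//B3LYP-D3(BJ)/def2-SVP in the gas phase, came out 1.0 kcal/mol too small, which counts as a hit. With methoxymethyl in the place of hydrogen on C4, the barrier in electronic energy above the minimum at the reactant end of the path at ωB97M-V/def2-TZVP//B3LYP-D3(BJ)/def2-SVP in the gas phase of the methoxymethyl member lies 3.0 kcal/mol below that of the hydrogen member.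

Let us now open each transition state, one member at a time. The bond orders are of Wiberg's kind, in the IAO basis and the charges are IAO charges, at B3LYP-D3(BJ)/def2-SVP. The group stands on C4. The next bond to ask about is C4-H4, beside N3-C1. At the transition state of the methoxymethyl member, C4-H4 is further along than N3-C1. Now the other member: at the transition state of the hydrogen member, N3-C1 is less advanced than C4-H4. On the position along the path, the transition state is late in both members.

Next, look at the atom that carries the group. The charge on C4 at the transition state of the hydrogen member, -0.07 e, is more negative than that at the transition state of the methoxymethyl member, 0.07 e. For the remaining quantities, the two members are about the same in the mean share of their change in bond order that the three forming and breaking bonds have made, the charge on H4, the charge on N3, the charge on C1 and the synchronicity, all at the transition state.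

Where does each step end? The reaction energy in electronic energy between the minima at the two ends of the path at ωB97M-V/def2-TZVP//B3LYP-D3(BJ)/def2-SVP in the gas phase for the hydrogen member, 40.7 kcal/mol, is higher than that for the methoxymethyl member, 38.1 kcal/mol.

One last pair of barriers can stand beside the first pair, and you can compare them yourself. The methoxymethyl member has an 88.6 kcal/mol barrier in electronic energy above the minimum at the reactant end of the path at B3LYP-D3(BJ)/def2-SVP in the gas phase for the methoxymethyl member. The hydrogen member has a 92.4 kcal/mol barrier in electronic energy above the minimum at the reactant end of the path at B3LYP-D3(BJ)/def2-SVP in the gas phase for the hydrogen member.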